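In `CC(=O)[N-:3]/[N+:5](C)=[N:4]/C.CC(=O)O[CH:7]=[CH2:8]>>CC(=O)O[C@H:7]1[N:3](C(C)=O)[N:5](C)[N:4](C)[CH2:8]1`, an acetyl group sits on N3, a methyl group on N5, another methyl group on N4 and an acetoxy group on C7, while C8 is a methylene end carrying two hydrogens.

The step drawn here, read from left to right, is a 1,3-dipolar cycloaddition of an azimine to an alkene.

What is each molecule? The azimine is an open chain of three nitrogens in the order N3, N5, N4. N3 bears a formal negative charge and N5 a formal positive charge. N5 is joined to N3 by a single bond and to N4 by a double bond. The alkene has its double bond between C7 and C8.

Which bonds change? Two bonds form in the same step: N4-C8 and N3-C7. The N4-N5 bond drops to a single bond, and the C8-C7 bond drops to a single bond.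

What is new in the product? The product `CC(=O)O[C@@H:7]1[CH2:8][N:4](C)[N:5](C)[N:3]1C(C)=O` holds a new five-membered ring of three nitrogens and two carbons. C7 now bears the acetoxy group, one hydrogen and N3, and C8 bears two hydrogens and N4. N3, N5 and N4 are all formally neutral, joined by single bonds.

Measured from the separated molecules, the two barriers share one level, B3LYP-D3(BJ)/def2-SVP, which also gave geometries and harmonic frequencies; each gas counts as ideal, 1 atm, 298.15 K; in this class two molecules meet at the saddle point. To the electronic barrier are added the changes in zero-point energy and thermal enthalpy and the entropy term, which is minus the temperature times the change in entropy. For this step the calculation gives 6.1 kcal/mol in electronic energy and 23.1 kcal/mol in free energy: its correction is +17.0 kcal/mol. The entropy term alone comes to +15.8 kcal/mol: at the saddle point two molecules move as one unit, and free motion has turned into vibration. 198 steps counted for the class: a median correction of +15.4 kcal/mol, four in five between +14.1 kcal/mol and +16.4 kcal/mol; this step's correction lies over that range. An estimate for a further step of the class: its electronic barrier and 15.4 kcal/mol on top, give or take 1.3 kcal/mol; at least four counted steps in five bear that out. Checked on this step itself: 21.5 kcal/mol from the rule, 23.1 kcal/mol from the calculation, a distance of 1.6 kcal/mol, outside the margin. The transition state computed for this step is the endo one. With the geometries unchanged, a better level, ωB97M-V/def2-TZVP, gives this step an electronic barrier of 15.8 kcal/mol.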